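The 1,3-dioxolan-2-yl member: `C[C:6](C)=[N+:3](C1OCCO1)[BH3-:7]>>C[CH:6](C)[N:3](C1OCCO1)[BH2:7]`

The benzyl member: `C[C:6](C)=[N+:3](Cc1ccccc1)[BH3-:7]>>C[CH:6](C)[N:3](Cc1ccccc1)[BH2:7]`

Read from left to right, both reactions drawn here are of one class: each is a hydride shift from boron to carbon in the Lewis adduct of a borane and an imine.

Same in both: the reacting core. N3 is double-bonded to C6, and C6 carries two methyl groups. N3 also holds the boron atom B7, which has three hydrogens, one of them named H7. Formal charges in the drawing: plus on N3, minus on B7. The H7-C6 bond forms and the B7-H7 bond breaks, while C6-N3 drops to a single bond. Note the one group that is changed, the third substituent on N3. In the 1,3-dioxolan-2-yl member it is a five-membered ring with two oxygens and two methylene carbons, joined to N3 through the ring carbon that stands between the two oxygens. In the benzyl member it is a methylene carbon bearing a phenyl ring. Either way the group sits directly on N3, a reacting atom, the one that lies between C6 and B7 and gives up its second bond to C6. Products: neutral aminoboranes. N3 there carries B7 with its two remaining hydrogens, an isopropyl group whose central carbon is C6 with the former H7 on it, and the varied group.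

One set of geometries, from B3LYP-D3(BJ)/def2-SVP, serves both kinds of energy, and the harmonic frequencies come from there too; the level B3LYP-D3(BJ)/def2-SVP and the gas phase apply to every barrier here; for either member a barrier is the height above the reactant at its lowest located minimum; a gap is called only where it is larger than 1.0 kcal/mol; 298.15 K and 1 atm, ideal gas, are the conditions of the free energies. The 1,3-dioxolan-2-yl member's barrier stands at 22.5 kcal/mol and the benzyl member's at 27.2 kcal/mol in electronic energy; the gap is 4.7 kcal/mol, and the lower barrier is the 1,3-dioxolan-2-yl member's. In free energy the calculation gives 21.9 kcal/mol for the 1,3-dioxolan-2-yl member and 26.9 kcal/mol for the benzyl member; the 1,3-dioxolan-2-yl member's is the lower by 5.0 kcal/mol. The 1,3-dioxolan-2-yl member's barrier moves by -0.6 kcal/mol from electronic energy to free energy, the benzyl member's by -0.3 kcal/mol; taken as the benzyl member's barrier less the 1,3-dioxolan-2-yl member's, the gap is +4.7 kcal/mol in electronic energy and +5.0 kcal/mol in free energy, a move of 0.3 kcal/mol. Taking the counted pairs of the class together, 130 pairs of 95 reactions, a gap moves by 0.6 kcal/mol in the median where a barrier moves by 0.8 kcal/mol (sizes alone), and by 1.3 kcal/mol or less in eight pairs of ten; of the 83 pairs whose gap is called in electronic energy, the order in free energy is the same in 74, the reverse in none and too close to call in 9; the count takes in this pair too. If a further pair of this class is in question, carry the gap over from electronic energy to free energy unchanged and allow 1.3 kcal/mol, which covers eight cases of ten; a barrier by itself moves by 0.8 kcal/mol in the median, more than a gap (0.6 kcal/mol) but less than twice as far; what is counted is what the change of the kind of energy does to a pair's gap, not the error of the harmonic treatment. Here the gap moves by 0.3 kcal/mol, which is within the allowance of 1.3 kcal/mol; and the order stands: the lower barrier is the 1,3-dioxolan-2-yl member's in electronic energy and in free energy.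

How often such an estimate holds was counted on some computed cases of the class; for further cases it may hold less often.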